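`COc1cccc([S@@:7](=O)[O:1][CH2:5][CH:6]=[CH2:4])c1>>COc1cccc([S:7](=O)([CH2:4][CH:6]=[CH2:5])=[O:1])c1`

`COC(=O)C[S@@:7](=O)[O:1][CH2:5][CH:6]=[CH2:4]>>COC(=O)C[S:7](=O)([CH2:4][CH:6]=[CH2:5])=[O:1]`

Each of the two reactions drawn here, read from left to right, is a [2,3] rearrangement of an allyl sulfinate to an allyl sulfone.

Both reactions share one reacting framework. Each reactant is an allyl sulfinate whose three-carbon chain of C5, C6 and C4 is attached through its methylene end C5 to O1, while O1 is bound to the sulfinyl sulfur S7, which also carries a doubly bonded oxygen without a label. In the 3-methoxyphenyl member and the (methoxycarbonyl)methyl member alike, the C4-S7 bond forms and the C5-O1 bond breaks. The C4-C6 double bond drops to a single bond, C6-C5 rises to a double bond, and O1-S7 rises to a double bond. At the transition state, the reacting atoms form a ring of five atoms. The one group that differs stands on S7, the atom that receives the new carbon-sulfur bond, and so sits directly on a reacting atom. In the 3-methoxyphenyl member, S7 is attached to a benzene ring with a methoxy group meta to the sulfur; in the (methoxycarbonyl)methyl member, it is attached to a methylene carbon that bears a methyl ester. Each product is an allyl sulfone with C5 as its terminal methylene and the varied group still on S7.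

The two barriers have the same kind of zero: the reactant at its lowest located minimum; each structure is optimised at B3LYP-D3(BJ)/def2-SVP, and the harmonic frequencies are computed on it at the same level; the barriers are given at B3LYP-D3(BJ)/def2-SVP, in the gas phase, all of them; no lower barrier is named where the two lie within 1.0 kcal/mol; for the free energies every molecule counts as an ideal gas at 1 atm and 298.15 K.

In electronic energy the calculation gives 33.6 kcal/mol for the 3-methoxyphenyl member and 35.4 kcal/mol for the (methoxycarbonyl)methyl member: the 3-methoxyphenyl member has the lower barrier, by 1.8 kcal/mol.

For the 3-methoxyphenyl member the barrier in free energy is 34.4 kcal/mol, for the (methoxycarbonyl)methyl member it is 35.0 kcal/mol; at 0.6 kcal/mol apart the two are too close to call.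

From electronic energy to free energy the 3-methoxyphenyl member's barrier moves by +0.8 kcal/mol and the (methoxycarbonyl)methyl member's by -0.4 kcal/mol: the gap (the (methoxycarbonyl)methyl member's barrier less the 3-methoxyphenyl member's) goes from +1.8 kcal/mol to +0.6 kcal/mol and so moves by 1.2 kcal/mol.

Taking the counted pairs of the class together, 97 pairs of 65 reactions, a gap moves by 0.7 kcal/mol in the median where a barrier moves by 0.5 kcal/mol (sizes alone), and by 1.4 kcal/mol or less in eight pairs of ten; of the 66 pairs whose gap is called in electronic energy, the order in free energy is the same in 44, the reverse in none and too close to call in 22; the count takes in this pair too.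

If a further pair of this class is in question, the gap in free energy is estimated as the gap in electronic energy, plus or minus 1.4 kcal/mol in eight cases of ten; a barrier by itself moves by 0.5 kcal/mol in the median, no further than a gap (0.7 kcal/mol); these numbers are on the change of the kind of energy alone, not on how true the harmonic treatment is.

This pair's own move of the gap, 1.2 kcal/mol, lies within the 1.4 kcal/mol that covers eight cases of ten; and the order that is called in electronic energy cannot be called in free energy.

How often such an estimate holds was counted on some computed cases of the class; for further cases it may hold less often.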